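`C[c:2]1[n:5][n:3][cH:4][n:11][n:10]1.c1ccc([C:6]#[CH:8])nc1>>C[C@:2]12[N:5]=[N:3][C@H:4]([N:11]=[N:10]1)[CH:8]=[C:6]2c1ccccn1`

`C[c:2]1[n:5][n:3][cH:4][n:11][n:10]1.[CH:6]#[CH:8]>>C[C@@:2]12[N:5]=[N:3][C@@H:4]([N:11]=[N:10]1)[CH:8]=[CH:6]2`

Read from left to right, both reactions drawn here are of one class: each is a Diels-Alder reaction of an azine with an alkyne.

The two structures differ at one position, the group on C6: the 2-pyridyl member carries a 2-pyridyl group there, and the hydrogen member carries a hydrogen atom. The azine is the same molecule in both reactions, a tetrazine: a six-membered ring of four nitrogen atoms and two carbon atoms, with a methyl group on one ring carbon and a hydrogen atom on the other. C2 bears the methyl group and C4 the hydrogen atom, and these two carbons are linked through N5-N3 on one side of the ring and through N10-N11 on the other. The alkyne supplies C6 and C8, joined by a triple bond; C8 carries a hydrogen atom in both members. In both reactions two bonds form, C2-C6 and C4-C8, and no bond breaks as drawn. The C6-C8 triple bond becomes a double bond. C2-N5, C2-N10, N3-C4 and N11-C4 drop to single bonds, and N5-N3 and N10-N11 rise to double bonds. The varied group stands directly on a reacting atom: C6 is an atom at which a new bond forms. In the 2-pyridyl member, it is joined to C6 through the ring carbon next to the pyridine nitrogen. Each product is bicyclic, with C2 and C4 as bridgeheads linked by three two-atom bridges: N5-N3, N10-N11 and C6-C8.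

Which barrier is the lower is said only for gaps over 1.0 kcal/mol; the geometries come from B3LYP-D3(BJ)/def2-SVP for both kinds of energy, the harmonic frequencies from the same level; the zero of both barriers is the separated molecules; the numbers compared are barriers at B3LYP-D3(BJ)/def2-SVP in the gas phase; a zero-point-corrected energy holds the electronic energy and the zero-point energy of the harmonic vibrations. The barriers in electronic energy are 12.5 kcal/mol for the 2-pyridyl member and 14.2 kcal/mol for the hydrogen member: the two lie 1.7 kcal/mol apart, and the 2-pyridyl member has the lower barrier. In the zero-point-corrected energy the barrier is 13.5 kcal/mol for the 2-pyridyl member and 15.6 kcal/mol for the hydrogen member; the gap is 2.1 kcal/mol, and the lower barrier is the 2-pyridyl member's. Between electronic energy and the zero-point-corrected energy the two barriers move by +1.0 kcal/mol (the 2-pyridyl member) and +1.4 kcal/mol (the hydrogen member): the gap (the hydrogen member's barrier less the 2-pyridyl member's) goes from +1.7 kcal/mol to +2.1 kcal/mol and so moves by 0.4 kcal/mol. With 150 pairs of 119 reactions of this class counted, by size, the median move is 1.2 kcal/mol for a barrier and 0.2 kcal/mol for a gap, and eight gaps of ten move by 0.3 kcal/mol or less; of the 74 pairs whose gap is called in electronic energy, the order in the zero-point-corrected energy is the same in 73, the reverse in none and too close to call in 1; this pair is among those counted. If a further pair of this class is in question, the estimate of the gap in the zero-point-corrected energy is the gap in electronic energy, to within 0.3 kcal/mol in eight cases of ten; a barrier by itself moves by 1.2 kcal/mol in the median, at least twice as far as a gap (0.2 kcal/mol); none of these numbers says how accurate the harmonic treatment is. Worked on this pair: a move of 0.4 kcal/mol, beyond the allowance of 0.3 kcal/mol; the 2-pyridyl member has the lower barrier in electronic energy and in the zero-point-corrected energy alike: the order holds.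

How often such an estimate holds was counted on some computed cases of the class; for further cases it may hold less often.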